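`c1ccc([C:2]2=[N:4][C@@H:7](c3ccccn3)[CH2:6]2)cc1`

A: Start with the groups. A phenyl group sits on C2, a pyridyl group sits on C7, and C6 is a methylene bonded to both of those carbons. C7 also carries one hydrogen. The whole step is `c1ccc([C:2]2=[N:4][C@@H:7](c3ccccn3)[CH2:6]2)cc1>>c1ccc([C:2](/[N:4]=[CH:7]/c2ccccn2)=[CH2:6])cc1`.

B: The left-hand side has a ring of four atoms, C2, N4, C7 and C6, with a double bond between C2 and N4. What stands on the right-hand side in place of that ring?

A: An open chain with N4 between C2 and C7. C6-C7 breaks. C2-N4 drops to a single bond. C6-C2 rises to a double bond, and N4-C7 rises to a double bond. The phenyl group stays on C2 and the pyridyl group stays on C7.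

B: The step drawn here, read from left to right, is a four-electron ring opening of a 1-azetine.

A: The saddle point of this step and the minima on both sides were optimised at B3LYP-D3(BJ)/def2-SVP. The other two levels, PBE0-D3(BJ)/def2-SVP and PBE0-D3(BJ)/def2-TZVP, are single points on those geometries.

B: Two questions are open. How far does the barrier differ from level to level, and what does the reaction energy come to at each?

A: For the energies, the level is B3LYP-D3(BJ)/def2-SVP in the gas phase and the energies are given in electronic energy, unless something else is named; a barrier is counted from the reactant at its lowest located minimum.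

B: Take the change of functional on the same basis set. What is the shift?

A: In electronic energy in the gas phase, the change from B3LYP-D3(BJ)/def2-SVP to PBE0-D3(BJ)/def2-SVP//B3LYP-D3(BJ)/def2-SVP raises the barrier, counted from the reactant at its lowest located minimum, by 3.4 kcal/mol.

B: And with the basis set changed as well?

A: In electronic energy in the gas phase, the change from B3LYP-D3(BJ)/def2-SVP to PBE0-D3(BJ)/def2-TZVP//B3LYP-D3(BJ)/def2-SVP raises the barrier, counted from the reactant at its lowest located minimum, by 2.2 kcal/mol.

B: Now the barriers themselves, in that order of levels.

A: On the geometries optimised at B3LYP-D3(BJ)/def2-SVP, the saddle point's and those of the minima on both sides, the barrier in electronic energy above the reactant at its lowest located minimum in the gas phase comes to 28.5 kcal/mol at B3LYP-D3(BJ)/def2-SVP, 31.9 kcal/mol at PBE0-D3(BJ)/def2-SVP and 30.7 kcal/mol at PBE0-D3(BJ)/def2-TZVP.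

B: What of the two sides of the reaction, the ring of four atoms against the open chain?

A: The ring opening has a reaction energy in electronic energy between the separate, relaxed molecules of the two sides at B3LYP-D3(BJ)/def2-SVP in the gas phase that comes to -6.6 kcal/mol.

B: And on the single points?

A: With the change of functional, the step has a reaction energy in electronic energy between the separate, relaxed molecules of the two sides at PBE0-D3(BJ)/def2-SVP//B3LYP-D3(BJ)/def2-SVP in the gas phase that comes to -0.9 kcal/mol. Last comes a reaction energy in electronic energy between the separate, relaxed molecules of the two sides at PBE0-D3(BJ)/def2-TZVP//B3LYP-D3(BJ)/def2-SVP in the gas phase that comes to -1.4 kcal/mol.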